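Which bonds have to be made and broken in `CCOC(=O)c1ccc[c:2]([O:1][C:7](SC)=[S:6])c1>>CCOC(=O)c1ccc[c:2]([S:6][C:7](SC)=[O:1])c1`, and what does its barrier tell me about a next step of the same kind?

C2-S6 has to be made and C2-O1 has to be broken. The step drawn here, read from left to right, is a 1,3 shift of an aryl group from oxygen to sulfur in O-aryl thiono compounds.

In the reactant, C2 is a carbon of a benzene ring, bonded to two ring carbons that each bear one hydrogen and to O1 outside the ring. One of those two neighbours is bonded in turn to the ring carbon that carries the ethyl ester group, which places that group and O1 in a meta relation on the ring. O1 is bonded to two atoms, C2 and C7, each by a single bond. C7 bears three groups: O1, S6 by a double bond, and a methylsulfanyl group, whose sulfur is joined to C7 by a single bond. S6 is bonded to C7 alone, and C2 and S6 are linked through the chain C2, O1, C7, S6. In the same step, O1-C7 rises to a double bond and C7-S6 drops to a single bond. What is new in the product, `CCOC(=O)c1ccc[c:2]([S:6][C:7](=[O:1])SC)c1`, is a ring carbon C2 bonded to S6, with S6 now a sulfur between C2 and C7, and O1 now a terminal oxygen bonded to C7 alone.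

Geometries from B3LYP-D3(BJ)/def2-SVP; on them electronic energies in the gas phase, barriers from the reactant at its lowest located minimum. 40.1 kcal/mol at B3LYP-D3(BJ)/def2-SVP, 41.5 kcal/mol at ωB97M-V/def2-TZVP: this step's barrier moves by +1.4 kcal/mol between the two. In its class 253 steps are computed alike, median move +1.6 kcal/mol; eight of ten of those steps lie between +1.0 kcal/mol and +2.2 kcal/mol: this step lies inside that span. Take what B3LYP-D3(BJ)/def2-SVP gives for the barrier of a next step computed alike, add the class's median, and the result estimates the ωB97M-V/def2-TZVP barrier within an allowance of 0.6 kcal/mol: in eight of ten cases or more a counted step stayed within the allowance. Taken as it is, this step's barrier at B3LYP-D3(BJ)/def2-SVP misses the one at ωB97M-V/def2-TZVP by 1.4 kcal/mol; the class's median added gives a sum of 41.7 kcal/mol, 0.2 kcal/mol away: within the allowance. The 253 steps counted include this step.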